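`C/[N:4]=[N+:3](/C)[O-:9].COC(=O)[CH:2]=[CH2:7]`

The ring of atoms in which the bonds change has five members: N4, N3 and O9 come from `C/[N:4]=[N+:3](/C)[O-:9]`, and C2 and C7 come from the alkene `[CH2:7]=[CH:2]C(=O)OC`. In `C/[N:4]=[N+:3](/C)[O-:9]`, N4 is doubly bonded to N3 and carries a methyl group. N3 carries the second methyl group and the positive formal charge, and O9 is singly bonded to N3 and carries the negative formal charge. In the alkene, C2 bears the ester group and C7 is the methylene end. N4 and O9 are the two ends of the three-atom unit N4-N3-O9, and C2 and C7 are the two ends of the alkene, so a ring closes when the ends are joined. The pairing here is N4 with C2 and O9 with C7: N4-C2 forms, and O9-C7 forms. In the same step, N4-N3 drops to a single bond, and so does C2-C7. The product `COC(=O)[C@H:2]1[CH2:7][O:9][N:3](C)[N:4]1C` carries no formal charges. Going round its ring, one meets C2, N4, N3, O9, C7 and then C2 again, with the ester group on C2 and a methyl group on each nitrogen. No bond to a hydrogen or within the ester group is touched.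

What the structures leave open concerns the path between these two ends. How high is the barrier? Where on the path does the transition state lie? Do the two new bonds change together or one after the other? What follows is electronic energy at B3LYP-D3(BJ)/def2-SVP in the gas phase wherever nothing else is named, with each barrier counted from the complex of the two partners. By bond order is meant the Wiberg bond order in the IAO basis, by charge the IAO charge. Near the reactant end, the things to look at are the two gaps, the one from N4 to C2 and the one from O9 to C7. 4% into the stretch of the path in which the bonds change, the electronic energy at B3LYP-D3(BJ)/def2-SVP in the gas phase stands at 9.3 kcal/mol above the complex of the two partners; N4-C2 is 2.76 Å long (bond order 0.04), O9-C7 is 2.42 Å long (0.08).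

The next place to look is the top of the path, where the calculation finds an exo transition state with the reacting atoms in a ring of five and the ester carbonyl group s-cis to the reacting C2-C7 double bond. The transition state lies at 56% of the stretch of the path in which the bonds change, and judged by how far the bond changes have come, the transition state is central. The climb to this saddle point is a barrier in electronic energy above the complex of the two partners at B3LYP-D3(BJ)/def2-SVP in the gas phase that comes to 28.1 kcal/mol. Beside it stands a barrier in electronic energy above the complex of the two partners at ωB97M-V/def2-TZVP//B3LYP-D3(BJ)/def2-SVP in the gas phase that comes to 30.2 kcal/mol.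

The two new bonds can then be followed separately along the path. N4-C2 is half changed at 64% of the stretch of the path in which the bonds change, and O9-C7 is half changed at 52% of that stretch. Along the path the bonds change in one stage. The final place to look is the product end of the stretch, at the same two distances in the ring of `COC(=O)[C@H:2]1[CH2:7][O:9][N:3](C)[N:4]1C`. 99% into the stretch of the path in which the bonds change, the electronic energy at B3LYP-D3(BJ)/def2-SVP in the gas phase stands at 4.3 kcal/mol above the complex of the two partners; N4-C2 is 1.64 Å long (bond order 0.89), O9-C7 is 1.45 Å long (0.94).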